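Two bonds define the step `C[Si-:7](C)[S@@H+:6]C>>C[SiH:7](C)[S:6]C`: Si7-H6 forms and S6-H6 breaks. The step drawn here, read from left to right, is a shift of a hydrogen from sulfur to silicon in the Lewis adduct of a silylene with a single thiol molecule, the second half of the insertion into the S-H bond, computed in the gas phase. In the reactant as drawn, S6 carries a methyl group and H6 and bears a formal positive charge, while Si7 carries two methyl groups and bears a formal negative charge. Si7-S6 is drawn as a single bond on both sides of the arrow, so H6 passes between two atoms that are joined throughout. How high is the saddle point on that passage? How many numbers can that one saddle point carry, once the kind of energy and the level of theory are allowed to vary?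

Throughout, unless something else is named, an energy here is an electronic energy at ωB97M-V/def2-TZVP on geometries from B3LYP-D3(BJ)/def2-SVP in the gas phase and a barrier is counted from the reactant at its lowest located minimum. For this saddle point the calculation finds a barrier of 13.3 kcal/mol in electronic energy above the reactant at its lowest located minimum at ωB97M-V/def2-TZVP//B3LYP-D3(BJ)/def2-SVP in the gas phase.

Corrections to the bare electronic energy come next. The first of them gives the step a barrier of 11.4 kcal/mol in electronic energy with zero-point energy above the reactant at its lowest located minimum at ωB97M-V/def2-TZVP//B3LYP-D3(BJ)/def2-SVP in the gas phase. Next on the ladder stands a barrier of 11.1 kcal/mol in enthalpy above the reactant at its lowest located minimum at ωB97M-V/def2-TZVP//B3LYP-D3(BJ)/def2-SVP in the gas phase. The free energy of activation is the Gibbs energy difference between the saddle point and the reactant, the quantity that transition state theory places in the exponent of the rate constant. Two standard states and two treatments of the low modes give four entries. The step carries a barrier of 11.6 kcal/mol in free energy (harmonic, 1 atm) above the reactant at its lowest located minimum at ωB97M-V/def2-TZVP//B3LYP-D3(BJ)/def2-SVP in the gas phase, and beside it stands a barrier of 11.6 kcal/mol in free energy (harmonic, 1 M) above the reactant at its lowest located minimum at ωB97M-V/def2-TZVP//B3LYP-D3(BJ)/def2-SVP in the gas phase. The step also carries a barrier of 11.5 kcal/mol in free energy (low modes after Grimme, 1 atm) above the reactant at its lowest located minimum at ωB97M-V/def2-TZVP//B3LYP-D3(BJ)/def2-SVP in the gas phase, and beside it stands a barrier of 11.5 kcal/mol in free energy (low modes after Grimme, 1 M) above the reactant at its lowest located minimum at ωB97M-V/def2-TZVP//B3LYP-D3(BJ)/def2-SVP in the gas phase. The same comparison also exists on the level of the geometry optimisation. Going from electronic energy to electronic energy with zero-point energy at B3LYP-D3(BJ)/def2-SVP in the gas phase lowers the barrier, counted from the reactant at its lowest located minimum, by 1.9 kcal/mol. Going from electronic energy to enthalpy at B3LYP-D3(BJ)/def2-SVP in the gas phase lowers the barrier, counted from the reactant at its lowest located minimum, by 2.2 kcal/mol. Going from electronic energy to free energy (low modes after Grimme, 1 M) at B3LYP-D3(BJ)/def2-SVP in the gas phase lowers the barrier, counted from the reactant at its lowest located minimum, by 1.8 kcal/mol.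

The next variation keeps the geometries and replaces the method or basis set of the single-point energy. On the geometries optimised at B3LYP-D3(BJ)/def2-SVP, the saddle point's and those of the minima on both sides, the barrier in electronic energy above the reactant at its lowest located minimum in the gas phase comes to 9.7 kcal/mol at B3LYP-D3(BJ)/def2-SVP, 12.3 kcal/mol at M06-2X/6-311+G(d,p), 13.2 kcal/mol at M06-2X/6-31G(d), 12.5 kcal/mol at M06-2X/def2-TZVP and 13.3 kcal/mol at ωB97M-V/def2-TZVP. Each of the other levels can also be set against the level of the geometries. In electronic energy in the gas phase, the change from B3LYP-D3(BJ)/def2-SVP to M06-2X/6-311+G(d,p)//B3LYP-D3(BJ)/def2-SVP raises the barrier, counted from the reactant at its lowest located minimum, by 2.6 kcal/mol. Likewise, in electronic energy in the gas phase, the change from B3LYP-D3(BJ)/def2-SVP to M06-2X/6-31G(d)//B3LYP-D3(BJ)/def2-SVP raises the barrier, counted from the reactant at its lowest located minimum, by 3.5 kcal/mol. For the last of them, in electronic energy in the gas phase, the change from B3LYP-D3(BJ)/def2-SVP to M06-2X/def2-TZVP//B3LYP-D3(BJ)/def2-SVP raises the barrier, counted from the reactant at its lowest located minimum, by 2.8 kcal/mol.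

Two solvents come last, each with two continuum models, and their shifts again start from the level of the geometries. Going from the gas phase to a conductor-like polarizable continuum model of acetonitrile at B3LYP-D3(BJ)/def2-SVP, in electronic energy, raises the barrier, counted from the reactant at its lowest located minimum, by 3.7 kcal/mol, and going from the gas phase to the SMD (solvation model based on density) continuum model of acetonitrile at B3LYP-D3(BJ)/def2-SVP, in electronic energy, raises the barrier, counted from the reactant at its lowest located minimum, by 3.3 kcal/mol. Likewise, going from the gas phase to a conductor-like polarizable continuum model of toluene at B3LYP-D3(BJ)/def2-SVP, in electronic energy, raises the barrier, counted from the reactant at its lowest located minimum, by 1.9 kcal/mol, and going from the gas phase to the SMD (solvation model based on density) continuum model of toluene at B3LYP-D3(BJ)/def2-SVP, in electronic energy, raises the barrier, counted from the reactant at its lowest located minimum, by 1.3 kcal/mol.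

The path leads to `C[S:6][SiH:7](C)C`, in which Si7 carries the former H6, S6 and two methyl groups and the formal charges are gone. The step shows a -53.1 kcal/mol reaction energy in electronic energy between the minima at the two ends of the path at B3LYP-D3(BJ)/def2-SVP in the gas phase. The path shows a -55.4 kcal/mol reaction energy in electronic energy between the minima at the two ends of the path at ωB97M-V/def2-TZVP//B3LYP-D3(BJ)/def2-SVP in the gas phase.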